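Begin at the reactant end of the path, with the two partners as drawn, and take nothing on trust. The step to test is `CC(=O)[CH:2]=[N+:4]=[N-:9].C[C:5](C)=[CH:6]C1CC1>>CC(=O)[C@H:2]1[N:4]=[N:9][C@@H:6](C2CC2)[C:5]1(C)C`. Check the atoms one by one. In `CC(=O)[CH:2]=[N+:4]=[N-:9]`, C2 carries one hydrogen and a carbonyl group whose other side is a methyl group; C2 is bound to N4, which is bound to the terminal N9. N4 bears the formal positive charge and N9 the formal negative one. In `C[C:5](C)=[CH:6]C1CC1`, C5 carries two methyl groups and C6 carries one hydrogen and a three-membered carbon ring, with a double bond between C5 and C6. On the right of the arrow stands `CC(=O)[C@H:2]1[N:4]=[N:9][C@@H:6](C2CC2)[C:5]1(C)C`, and its five-membered ring runs C2, N4, N9, C6, C5 and back to C2. Two bonds form. C2-C5 forms between the two partners, and N9-C6 forms between them as well. C2-N4 drops to a single bond, and C5-C6 drops to a single bond. As drawn, N4 and N9 are joined by a double bond on both sides of the arrow. The step drawn here, read from left to right, is a 1,3-dipolar cycloaddition of a diazo compound to an alkene.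

The drawing settles which atoms end up bonded and says nothing on energy. Terms come next: unless something else is named, barriers are counted from the complex of the two partners and given in electronic energy, in the gas phase, at B3LYP-D3(BJ)/def2-SVP. As for how far a bond has gone, by bond order is meant the Wiberg bond order in the IAO basis.

Take C2 and C5, then N9 and C6: how far apart do they stand, and what does the energy say at that point? 25% of the way along the stretch of the path in which the bonds change, the electronic energy at B3LYP-D3(BJ)/def2-SVP in the gas phase lies 24.4 kcal/mol above the complex of the two partners; C2-C5 measures 2.44 Å (bond order 0.17), N9-C6 measures 2.30 Å (0.19).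

Where, then, does the transition state lie? The transition state is reached at 41% of the stretch of the path in which the bonds change. How high does that saddle point stand? The calculation gives a barrier that comes to 27.0 kcal/mol above the complex of the two partners, in electronic energy at B3LYP-D3(BJ)/def2-SVP in the gas phase. A second estimate of the same climb comes out as a barrier that comes to 29.2 kcal/mol above the complex of the two partners, in electronic energy at ωB97M-V/def2-TZVP//B3LYP-D3(BJ)/def2-SVP in the gas phase.

How far have C2-C5 and N9-C6 got by that stage? The two forming bonds have made 37% of their change in bond order at the transition state, on average: by that measure (under 40% early, over 60% late) it is early; where it lies on the way, in per cent of the stretch, is another measure. Is one of them in front there, N9-C6 or C2-C5? N9-C6 and C2-C5 are about equally far along at the transition state. And over the whole path, does one bond wait for the other? Along the path N9-C6 and C2-C5 change together. The path has a single stage.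

Back to C2-C5 and N9-C6, further along: what lengths do they reach? 96% of the way along the stretch of the path in which the bonds change, the electronic energy at B3LYP-D3(BJ)/def2-SVP in the gas phase lies 3.8 kcal/mol below the complex of the two partners; C2-C5 measures 1.68 Å (bond order 0.89), N9-C6 measures 1.65 Å (0.88). The path goes on beyond the point at 96% of that stretch: the energy there is still 8.6 kcal/mol above the minimum at the product end of the path. The calculation finds a reaction energy that comes to -12.4 kcal/mol between the minima at the two ends of the path, in electronic energy at B3LYP-D3(BJ)/def2-SVP in the gas phase. This step's reaction energy is better taken from ωB97M-V/def2-TZVP, which on the same geometries gives -22.0 kcal/mol.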